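Let us read the board from left to right. We have `CC[N+:8](=[CH2:5])[O-:4].CCC[C:1](C)=[CH2:6]>>CCC[C@:1]1(C)[CH2:5][N:8](CC)[O:4][CH2:6]1`, with the nitrone `[CH2:5]=[N+:8]([O-:4])CC` meeting the alkene `[CH2:6]=[C:1](C)CCC`. On the nitrone, an ethyl group sits on N8, C5 is the methylene end and O4 is the oxygen. On the alkene, C1 carries a methyl group and a propyl chain, and C6 is the methylene end. We draw C5-C1 and O4-C6 as the new bonds, and C5-N8 and C1-C6 each drop to a single bond, so a ring of five atoms closes.

Now we make one change. We keep the nitrone and the methyl group and swap the propyl chain for a 1,3-dioxolan-2-yl group, which gives the alkene `C=C(C)C1OCCO1` and the reaction `CC[N+:8](=[CH2:5])[O-:4].C[C:1](C1OCCO1)=[CH2:6]>>CC[N:8]1[CH2:5][C@:1](C)(C2OCCO2)[CH2:6][O:4]1`. The varied group stands on C1 itself, an atom that gains a bond in this step, and the carbon attached to C1 bears two ring oxygens.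

What would one expect from these structures alone? The forecaster thought of the propyl chain as a plain alkyl group with a weak electron push. It reasoned that the two oxygens of the 1,3-dioxolan-2-yl group would pull electron density from C1 and would lower the unoccupied orbital of the alkene. The forecaster assumed that the occupied orbital of the nitrone and the unoccupied orbital of the alkene would control this reaction. The withdrawal should then bring the barrier down. The forecaster concluded that this electronic effect would outweigh the slightly greater size of the acetal and that the 1,3-dioxolan-2-yl member would have the lower barrier. It also guessed the size of the gap.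

Energies are given in electronic energy at ωB97M-V/def2-TZVP//B3LYP-D3(BJ)/def2-SVP in the gas phase and a barrier is counted from the separated molecules, unless something else is named. The blind forecast that the 1,3-dioxolan-2-yl member would have the lower barrier holds: the barrier in electronic energy above the separated molecules at ωB97M-V/def2-TZVP//B3LYP-D3(BJ)/def2-SVP in the gas phase for the propyl member, 16.9 kcal/mol, is higher than that for the 1,3-dioxolan-2-yl member, 14.3 kcal/mol. On the size of the gap, the blind forecast of 1.5 kcal/mol for the gap by which the 1,3-dioxolan-2-yl member would lie below the other, both barriers taken in electronic energy above the separated molecules at ωB97M-V/def2-TZVP//B3LYP-D3(BJ)/def2-SVP in the gas phase, came out 1.1 kcal/mol too small, which counts as a hit. Across the pair, the barrier in electronic energy above the separated molecules at ωB97M-V/def2-TZVP//B3LYP-D3(BJ)/def2-SVP in the gas phase of the propyl member lies 2.6 kcal/mol above that of the 1,3-dioxolan-2-yl member.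

Now we set the two transition states next to each other. Our group stands on C1, and the bond to ask about is C5-C1. Then comes O4-C6, at the methylene end of the alkene. A word on terms: by bond order is meant the Wiberg bond order in the IAO basis, at B3LYP-D3(BJ)/def2-SVP. Side by side, the two members are about the same in the C5-C1 distance, the O4-C6 distance, the share of its change in bond order that C5-C1 has made and the share of its change in bond order that O4-C6 has made, all at the transition state. The transition state is central in both members.

We still want to know where the step ends. It ends in the ring `CCC[C@@]1(C)CON(CC)C1` for the propyl member and in `CCN1C[C@](C)(C2OCCO2)CO1` for the 1,3-dioxolan-2-yl member. Taking the two ends of the path, the reaction energy in electronic energy between the separate, relaxed molecules of the two sides at ωB97M-V/def2-TZVP//B3LYP-D3(BJ)/def2-SVP in the gas phase for the propyl member, -31.1 kcal/mol, is higher than that for the 1,3-dioxolan-2-yl member, -34.5 kcal/mol. We close with the geometry's own level: the barrier in electronic energy above the separated molecules at B3LYP-D3(BJ)/def2-SVP in the gas phase for the propyl member, 11.5 kcal/mol, is higher than that for the 1,3-dioxolan-2-yl member, 8.5 kcal/mol.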